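`C[C:3]([CH:5]=[CH2:2])=[CH2:9].O=C/[CH:4]=[CH:6]/Cl`

The ring of atoms in which the bonds change has six members: C2, C5, C3, C9, C4 and C6. Four of them belong to the diene `C=CC(=C)C` and two to the dienophile `O=C/C=C/Cl`, and the labelled reaction is `C[C:3]([CH:5]=[CH2:2])=[CH2:9].O=C/[CH:4]=[CH:6]/Cl>>C[C:3]1=[CH:5][CH2:2][C@H:6](Cl)[C@@H:4](C=O)[CH2:9]1`. The diene is isoprene, an open chain of four carbons running C9, C3, C5, C2, with a double bond at each end of the chain. C9 and C2 are its two methylene ends. C3 is an inner carbon and carries the methyl group, while C5, the other inner carbon, carries one hydrogen. The dienophile is a small unsaturated aldehyde whose double bond joins C4 and C6. C4 carries the formyl group and C6 carries the chlorine, and the two substituents are drawn on opposite sides of that double bond. The path treated here is the endo one, with the diene s-cis.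

At the methylene ends, C2-C6 forms and C9-C4 forms. In the same step, C5-C3 rises to a double bond, C2-C5 drops to a single bond, C3-C9 drops to a single bond, and C6-C4 drops to a single bond. No atom leaves, and every group of the two molecules reappears in the product `C[C:3]1=[CH:5][CH2:2][C@H:6](Cl)[C@@H:4](C=O)[CH2:9]1`. This product is a cyclohexene, with one double bond in its ring of six carbons. The methyl group stays on C3, now an alkene carbon, and C5 keeps its hydrogen as the other alkene carbon. The chlorine stays on C6, which is bonded to C2, and the formyl group stays on C4, which is bonded to C9. C6 and C4 are neighbouring ring carbons, each drawn with a defined configuration. C9 lies between C4 and C3, one ring carbon separating the formyl-bearing carbon from the methyl-bearing one.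

As drawn, this reaction is a Diels-Alder reaction; a card of that class is counted over 49 such reactions that we have computed ourselves, each with a path that joins its two ends; all of them are computed here along the path that puts the dienophile's carbonyl, cyano or nitro group endo (under the diene, towards its two inner carbons) and places the carbon that bears it 1,3 to the diene's substituted carbon on the new ring, and pair a 2-substituted open-chain diene with an (E)-1,2-disubstituted alkene. The level is ωB97M-V/def2-TZVP//B3LYP-D3(BJ)/def2-SVP in the gas phase, the energies are electronic, and a barrier counts from the separated molecules. On the card the middle eight tenths of the barriers run from 15.5 kcal/mol to 25.4 kcal/mol, around a median of 19.3 kcal/mol. How far such an estimate carries, the members show: left out in turn and given the median of the others, they are missed by 3.1 kcal/mol on the mean; for 37% of them the estimate lies within two kcal/mol. Left out in its turn, this reaction is given 19.3 kcal/mol. Calculated, the barrier is 17.2 kcal/mol. That lies inside the span of the card's middle eight tenths. At 2.1 kcal/mol too high, the estimate's miss is smaller than the card's mean error of 3.1 kcal/mol. At the saddle point, C2-C6 measures 2.07 Å to 2.22 Å in eight of ten of the card's reactions, 2.15 Å by the card's estimate and 2.06 Å in the calculation; C9-C4 measures 2.24 Å to 2.47 Å in eight of ten of the card's reactions, 2.32 Å by the card's estimate and 2.49 Å in the calculation. By how far its bonds have changed, this is an early transition state.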